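The ring of atoms in which the bonds change is read off the labels of the reaction `CC[CH:3]=[N+:5]=[N-:4].C[C:8](C)=[CH2:2]>>CC[C@@H:3]1[N:5]=[N:4][C:8](C)(C)[CH2:2]1`. At the saddle point the reacting atoms form a ring of five: C3, N5 and N4 from `CC[CH:3]=[N+:5]=[N-:4]`, C2 and C8 from `[CH2:2]=[C:8](C)C`. In the diazo compound, C3 carries an ethyl group and one hydrogen and is doubly bonded to N5, the central nitrogen. N5 bears a formal positive charge, and N4, the terminal nitrogen, bears a formal negative charge. The alkene has a methylene end, C2, doubly bonded to C8, which carries two methyl groups. Two bonds form: C3-C2 joins the carbon bearing the ethyl group to the methylene end, and N4-C8 joins the terminal nitrogen to the carbon bearing the two methyl groups. C3-N5 drops to a single bond, and C2-C8 drops to a single bond. N5-N4 is drawn as a double bond on both sides of the arrow. No bond between these atoms breaks as drawn, and no hydrogen moves. The formal charges on N5 and N4 are absent from the drawn product `CC[C@H:3]1[CH2:2][C:8](C)(C)[N:4]=[N:5]1`, a neutral ring of five atoms in the order C3, N5, N4, C8, C2. In that ring C3 is bonded to N5, C2, the ethyl group and one hydrogen, four different substituents, and the product is drawn with one configuration at C3. C8 stands between N4 and C2 and keeps both methyl groups, and C2 stands between C8 and C3 as the ring methylene.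

Energies are electronic, at B3LYP-D3(BJ)/def2-SVP; the barrier is counted from the complex of the two partners; each number in a solvent rests on single points at the gas-phase geometries and is set against the gas phase; 0.5 kcal/mol or less counts as about the same. The calculation finds a barrier of 16.4 kcal/mol in the gas phase. For acetonitrile, the conductor-like model raises the barrier by 0.4 kcal/mol; SMD raises it by 0.1 kcal/mol: both count as about the same as in the gas phase. For toluene, the conductor-like model raises the barrier by 0.3 kcal/mol; SMD lowers it by 0.1 kcal/mol: both count as about the same as in the gas phase. Between the two solvents in the conductor-like model the barrier differs by 0.1 kcal/mol, which counts as about the same. Charges are IAO charges. The labelled atoms are C3, N5 and N4 of the diazo group and C2 and C8 of the alkene unit as drawn; at them C3-C2 and N4-C8 form, while C3-N5 and C2-C8 drop to single bonds. At the transition state the labelled atoms bear 0.32 e less charge, signs aside, than at the reactant end of the path. In every 100 steps computed alike whose labelled atoms bear over 0.10 e less charge, signs aside, at the transition state, acetonitrile in the conductor-like model lowers the barrier in 31, raises it in 33 and leaves it about the same in 36: this step belongs to the 36 with about the same barrier; in SMD acetonitrile leaves this step's barrier about the same.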